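As drawn, the diene `Cl[C:8]([CH:5]=[CH2:4])=[CH2:2]` carries a chlorine on its inner carbon C8, while its two ends, C2 and C4, are plain methylene groups. In the partner `CC/[CH:1]=[CH:9]/C=O` the double bond C1-C9 has an ethyl group on C1 and a formyl group on C9. The product `CC[C@@H:1]1[CH2:4][CH:5]=[C:8](Cl)[CH2:2][C@H:9]1C=O` is a cyclohexene. The new bonds are C4-C1 and C2-C9. C5-C8 rises to a double bond. C4-C5, C8-C2 and C1-C9 each drop to a single bond. The path treated is the exo one with the formyl group s-cis to the C1-C9 double bond, and the reacting atoms form a ring of six atoms at the saddle point.

The forecaster reasoned that the chlorine would help the diene only weakly through its lone pairs. It thought that the formyl group would make the double bond of the partner a good match for such a diene. The ethyl group on C1 was expected to add somewhat to the climb. The forecaster concluded that the barrier should be of ordinary size for a cycloaddition of this kind. For the reaction energy, the forecaster argued that trading two pi bonds for two sigma bonds should release much energy, and it thought that the substituents on both partners would take some of this away.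

A convention comes before any value: the level is ωB97M-V/def2-TZVP//B3LYP-D3(BJ)/def2-SVP in the gas phase and the energies are given in electronic energy, unless something else is named; a barrier is counted from the separated molecules. For this saddle point the calculation finds a barrier in electronic energy above the separated molecules at ωB97M-V/def2-TZVP//B3LYP-D3(BJ)/def2-SVP in the gas phase that comes to 19.4 kcal/mol. The blind forecast of 18.0 kcal/mol for the barrier in electronic energy above the separated molecules at ωB97M-V/def2-TZVP//B3LYP-D3(BJ)/def2-SVP in the gas phase lies 1.4 kcal/mol under the calculated value and counts as a hit. The cyclohexene lies at a reaction energy of -43.6 kcal/mol in electronic energy between the separate, relaxed molecules of the two sides at ωB97M-V/def2-TZVP//B3LYP-D3(BJ)/def2-SVP in the gas phase. On this second quantity, the blind forecast of -36.0 kcal/mol for the reaction energy in electronic energy between the separate, relaxed molecules of the two sides at ωB97M-V/def2-TZVP//B3LYP-D3(BJ)/def2-SVP in the gas phase lies 7.6 kcal/mol over the calculated value.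

The starting point of the count is the next thing to vary. The two partners form a complex ahead of the saddle point, and from there the same saddle point has a barrier in electronic energy above the complex of the two partners at ωB97M-V/def2-TZVP//B3LYP-D3(BJ)/def2-SVP in the gas phase that comes to 21.0 kcal/mol.

What remains is the level of theory on unchanged geometries: with the saddle point and the minima on both sides kept as optimised at B3LYP-D3(BJ)/def2-SVP, the barrier in electronic energy above the separated molecules in the gas phase comes to 12.7 kcal/mol at B3LYP-D3(BJ)/def2-SVP, 14.5 kcal/mol at M06-2X/6-31G(d), 11.0 kcal/mol at PBE0-D3(BJ)/def2-SVP, 13.9 kcal/mol at PBE0-D3(BJ)/def2-TZVP and 19.4 kcal/mol at ωB97M-V/def2-TZVP. Against the level of the geometry itself, going from B3LYP-D3(BJ)/def2-SVP to M06-2X/6-31G(d)//B3LYP-D3(BJ)/def2-SVP, in electronic energy in the gas phase, raises the barrier, counted from the separated molecules, by 1.8 kcal/mol. With the other functional in the same basis, going from B3LYP-D3(BJ)/def2-SVP to PBE0-D3(BJ)/def2-SVP//B3LYP-D3(BJ)/def2-SVP, in electronic energy in the gas phase, lowers the barrier, counted from the separated molecules, by 1.7 kcal/mol. In the triple-zeta basis, going from B3LYP-D3(BJ)/def2-SVP to PBE0-D3(BJ)/def2-TZVP//B3LYP-D3(BJ)/def2-SVP, in electronic energy in the gas phase, raises the barrier, counted from the separated molecules, by 1.2 kcal/mol.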